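The bonds to be made and broken can be read from the labelled reaction: `CC(=O)/[CH:6]=[N+:1](\C)[CH2-:4].C[CH:8]=[CH2:5]>>CC(=O)[C@H:6]1[N:1](C)[CH2:4][C@H:8](C)[CH2:5]1`. As drawn, from left to right, this step is a 1,3-dipolar cycloaddition of an azomethine ylide to an alkene. Two new bonds stand on the product side, C6-C5 and C4-C8, and no link between two atoms is gone outright. The left side holds two molecules. The azomethine ylide is an open chain through C6, N1 and C4, with a double bond between C6 and N1. C6 carries one hydrogen and an acetyl group. N1 carries a methyl group and the formal positive charge, and C4 is a methylene end with the formal negative charge. The alkene is propene: its double bond joins C5, a methylene end, to C8, which carries one hydrogen and a methyl group. The right side holds one neutral molecule, a pyrrolidine whose five-membered ring runs through N1, C4, C8, C5 and C6. C5-C8 drops to a single bond. The double bond at N1 is gone as well, and N1 is an amine nitrogen with three single bonds. C4 and C5 are ring methylene groups. C6 and C8 are stereocentres, each drawn with a defined configuration. Each reaction energy is taken between the separate, relaxed molecules of the two sides; the energies are electronic, in the gas phase; one set of geometries, optimised at B3LYP-D3(BJ)/def2-SVP, serves both levels. This step's reaction energy is -53.5 kcal/mol at B3LYP-D3(BJ)/def2-SVP and -60.8 kcal/mol at ωB97M-V/def2-TZVP: a shift of -7.3 kcal/mol. Among the 449 steps counted for this class, the shift has its median at -6.9 kcal/mol; -8.5 kcal/mol to -5.0 kcal/mol holds eight of ten; this step, one of those counted, lies inside that span. Given a further step of the class, the reaction energy at ωB97M-V/def2-TZVP is estimated as the one at B3LYP-D3(BJ)/def2-SVP less 6.9 kcal/mol, usually to within 1.9 kcal/mol, that span's farthest reach from its median; it is the shift's spread that the margin measures: how near either level comes to the true value is another matter. For this step the rule yields -53.5 kcal/mol less 6.9 kcal/mol, that is -60.4 kcal/mol; the calculation at ωB97M-V/def2-TZVP has -60.8 kcal/mol, 0.4 kcal/mol away, inside the margin.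

How often such an estimate holds was counted on some computed cases of the class; for further cases it may hold less often.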